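Which bonds change in `C[C:9]1=[N:7][C:5](=O)[C:3](C)=N1>>C[C:9]1([N:7]=[C:5]=O)N=[C:3]1C`?

This step has to make C9-C3 and break C5-C3. By its class are meant the steps of two public data sets, computed anew, that share its pattern of bonds formed, broken and changed in order between the same elements.

Start with the reactant, which is one five-membered ring of C9, N7, C5, C3 and an unlabelled nitrogen. Go round it from C9. C9 carries a methyl group and a double bond to N7. N7 has a single bond to C5. C5 carries a carbonyl oxygen by a double bond outside the ring, and a single bond to C3. C3 carries another methyl group and a double bond to the unlabelled nitrogen, and that nitrogen has a single bond back to C9. No atom in it bears a formal charge, and every hydrogen belongs to one of the two methyl groups. The step is a rearrangement within this one molecule: no atom enters or leaves, and the product is an isomer of the reactant.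

Four bonds change between the two structures. C5-C3 breaks. C9-C3 forms, a new bond between the two carbons that bear the methyl groups. C5-N7 rises to a double bond. C9-N7 drops to a single bond. At the saddle point, C9, N7, C5 and C3 form a ring of four atoms.

What is new in the product is a three-membered ring of C9, C3 and the unlabelled nitrogen, with the double bond between C3 and that nitrogen still in place. C9 now bears its methyl group and N7, and N7 and the oxygen stand on the two sides of C5, each by a double bond: an isocyanate group on C9.

Gas phase, electronic energies, barriers from the minimum at the reactant end of the path; the geometries come from B3LYP-D3(BJ)/def2-SVP. 69.1 kcal/mol at B3LYP/def2-SVP, 69.2 kcal/mol at B3LYP-D3(BJ)/def2-SVP: this step's barrier moves by +0.1 kcal/mol between the two. Of its class 135 steps are computed alike: for them that move has a median of -0.6 kcal/mol, and eight of ten lie between -1.4 kcal/mol and +0.3 kcal/mol: this step lies inside that span. What to allow for on a next step of this class computed alike: 0.9 kcal/mol around the barrier at B3LYP/def2-SVP with the class's median added, as in eight of ten or more of these steps. For this step the sum is 68.5 kcal/mol and the barrier at B3LYP-D3(BJ)/def2-SVP 69.2 kcal/mol: 0.7 kcal/mol apart, within the allowance; taken as it is, the barrier at B3LYP/def2-SVP misses that at B3LYP-D3(BJ)/def2-SVP by 0.1 kcal/mol; this step is itself among the 135 steps counted.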